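Question: how far along its path does the saddle point of this step lie, and where does that place it among the steps of its class?

Answer: at the reactant end of the path, before any bond has started to change, the two molecules are still `COc1ccoc(=O)c1` and `CC#COC`. With labels on the reacting atoms, the step reads `CO[c:7]1[cH:4][cH:1]oc(=O)[cH:9]1.CO[C:2]#[C:8]C>>CO[C:7]1=[CH:4][C@@H:1]2OC(=O)[C@H:9]1[C:8](C)=[C:2]2OC`. The step drawn here, read from left to right, is a Diels-Alder reaction of a 2-pyrone with an alkyne.

The pyrone is a six-membered ring of five carbon atoms and one oxygen atom, and one of those carbons is a carbonyl carbon. Its four remaining ring carbons run in the sequence C9, C7, C4, C1. C1 is bonded to the ring oxygen, and C9 is bonded to the carbonyl carbon. C1, C4 and C9 each carry one hydrogen, and C7 carries a methoxy group, so C9 stands between the carbonyl carbon and the methoxy-bearing carbon. Read with alternating bonds, the pyrone has double bonds at C9-C7 and C4-C1 and a single bond at C7-C4.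

The alkyne has its triple bond at C8-C2. C2 bears a methoxy group and C8 bears a methyl group, so each alkyne carbon has one substituent and neither has a hydrogen.

Two bonds form in this step. C9-C8 forms between the ring carbon next to the carbonyl carbon and the methyl-bearing alkyne carbon. C1-C2 forms between the ring carbon next to the ring oxygen and the methoxy-bearing alkyne carbon. Thus each new bond joins a hydrogen-bearing pyrone carbon to a substituted alkyne carbon.

The other drawn bonds shift in the same step. C9-C7 drops to a single bond, C4-C1 drops to a single bond, and C7-C4 rises to a double bond. C8-C2, triple in the alkyne, is drawn double in the product, with its methyl and methoxy groups still in place.

The product is bicyclic: a new six-membered ring of carbon atoms, spanned by the ring oxygen and the carbonyl carbon of the former pyrone. In it, C1 and C9 each keep their hydrogen and now carry four single bonds.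

At B3LYP-D3(BJ)/def2-SVP in the gas phase: electronic energies, counted from the complex of the two partners; a bond's progress is the share made of its change in Wiberg bond order between the path's two ends. This step's barrier is 31.2 kcal/mol and its reaction energy -26.5 kcal/mol. At the saddle point C9-C8 measures 2.56 Å (bond order 0.22) and C1-C2 measures 1.97 Å (bond order 0.44). 34%: so far, on the mean, the two forming bonds have come at the saddle point; over 234 steps of the class, computed alike, the median is 33%, and the middle eight tenths run from 31% to 35%: this step lies at the upper edge of that span, within a point of its end. Halved at the median of their reaction energies, -32.0 kcal/mol, these steps show a median of 32% at the saddle points of the more downhill half and of 34% in the other half: in this class the bonds have come less far at the saddle points of the more downhill steps; this step is of the less downhill half. Three classes, computed alike and ordered by their median reaction energies, each with that median and, behind it, the median of how far the bonds have come at its saddle points: an allylboration of an aldehyde, 88 steps: -35.9 kcal/mol, 38%; this step's class, 234 steps: -32.0 kcal/mol, 33%; a retro-Diels-Alder loss of carbon dioxide from the bicyclic adduct of a 2-pyrone and an alkene, 85 steps: -8.5 kcal/mol, 55%. Eight of ten or more of the steps of this step's class keep within 2 points of its median; allow for as much on a next step of the class; less far the more downhill that next step is.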